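`CS[C:9]1=[CH:3][C@@H:10]2[C:6](=O)[O:4][C@H:7]1[C:1](Cl)=[CH:8]2`

A methylsulfanyl group on C9 and a chlorine atom on C1 are the substituents next to C7 in the reactant of `CS[C:9]1=[CH:3][C@@H:10]2[C:6](=O)[O:4][C@H:7]1[C:1](Cl)=[CH:8]2>>O=[C:6]=[O:4].CS[c:9]1[cH:7][c:1](Cl)[cH:8][cH:10][cH:3]1`. C7 itself carries one hydrogen and the ring oxygen O4. C10, the carbon at the other bridgehead, carries one hydrogen and the carbonyl carbon C6, and its two ring neighbours, C3 and C8, each carry one hydrogen. The sulfur group and the chlorine atom therefore both stand next to the C7 bridgehead, and neither stands next to C10. Three bridges of two atoms join C7 and C10. C6 and O4 form the ester bridge, in which C6 also bears the carbonyl oxygen. C9 and C3 form the second bridge, drawn with a double bond between them, and C1 and C8 form the third, also drawn with a double bond. Any two of these bridges, with the two bridgeheads, make a six-membered ring.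

The step drawn here, read from left to right, is a retro-Diels-Alder loss of carbon dioxide from the bicyclic adduct of a 2-pyrone and an alkyne.

The drawing names two bonds that break: C10-C6 and C7-O4. Each joins a bridgehead to the ester bridge. With both gone, C6 and O4 leave as one molecule, `O=[C:6]=[O:4]`, which keeps the carbonyl oxygen on C6. O4-C6 rises to a double bond. No bond forms between atoms that were apart in the reactant. The six remaining ring carbons stay joined in the sequence C9, C7, C1, C8, C10, C3, and this ring is the benzene ring of `CS[c:9]1[cH:3][cH:10][cH:8][c:1](Cl)[cH:7]1`. C10-C3, C10-C8, C1-C7 and C7-C9, drawn single in the reactant, gain double-bond character as ring bonds of the product. C3-C9 and C8-C1, drawn double in the reactant, become ring bonds of the same benzene ring. The methylsulfanyl group stays on C9 and the chlorine atom stays on C1, with C7 still the ring carbon between them. The hydrogens on C3, C7, C8 and C10 also stay where they are drawn, so the step moves no hydrogen from one atom to another.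

A bond's progress is the share made of its change in Wiberg bond order from end to end of the path; the energies, electronic, in the gas phase, at B3LYP-D3(BJ)/def2-SVP, count from the minimum at the reactant end of the path.

The step has a barrier of 16.6 kcal/mol and a reaction energy of -55.0 kcal/mol.

The saddle point in numbers: C10-C6 1.76 Å (bond order 0.63) and C7-O4 1.91 Å (bond order 0.46).

40%: so far, on the mean, the two breaking bonds have come at the saddle point; over 372 steps of the class, computed alike, the median is 39%, and the middle eight tenths run from 36% to 41%: this step lies at the upper edge of that span, within a point of its end.

Of these steps the half with a reaction energy of -53.4 kcal/mol or under has its saddle points at a median of 39%, the other half at 39%: within a point of each other: in this class the two halves do not part; this step is of the more downhill half.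

Beside two other classes computed alike, from the most downhill on, each with its median reaction energy and the median of how far the bonds have come at its saddle points: this step's class, 372 steps: -53.4 kcal/mol, 39%; a Diels-Alder reaction of a 2-pyrone with an alkyne, 375 steps: -32.2 kcal/mol, 33%; a 1,3-dipolar cycloaddition of nitrous oxide to an alkene, 79 steps: +0.9 kcal/mol, 42%.

In 0 of every 100 steps of this step's class the bond that stands in C10-C6's place is further along at the saddle point than the one in C7-O4's, in 83 the other way round; in 17 the two are level or no call can be made; in this step C7-O4 is the further along.

Eight of ten or more of the steps of this step's class keep within 3 points of its median; allow for as much on a next step of the class. At the more reliable ωB97M-V/def2-TZVP the median reaction energy for the 1,3-dipolar cycloaddition of nitrous oxide to an alkene would be about -5 kcal/mol in place of +0.9 kcal/mol, so over half of the steps counted for it are downhill, not uphill.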